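The forecaster could see the two reactants, `C#[CH:5]` and `O[NH:2][CH:9]=[O:3]`, the two products, `[CH2:9]=[O:3]` and `C#[C:5][NH:2]O`, and the list of bonds that change. No energy, no distance and no bond order of the calculation was available to it. The drawn structures say this much. In the reactants H5 is bonded to C5, an alkyne carbon, and N2, which carries a hydroxyl group, is bonded to the formyl carbon C9. In the products the former H5 is bonded to C9 and N2 to C5. Two bonds are traded for two others: C5-H5 breaks and N2-C9 breaks, while C9-H5 forms and N2-C5 forms. The four reacting atoms C5, H5, C9 and N2 make up a ring of four atoms at the transition state.

The forecaster reasoned that no ionic intermediate would be plausible in this medium, so that a single four-membered ring should hold both old bonds stretched and both new bonds partly made. It reasoned that the bond from the alkyne carbon to hydrogen would be strong and short. The forecaster thought that the bond between nitrogen and the formyl carbon would be strengthened by delocalisation of the nitrogen lone pair into the carbonyl group. Both bonds, in the forecaster's view, would have to be substantially broken. The forecaster argued that the products would offer no special stabilisation in return. A ring of four centres with a hydrogen at one corner was expected to suffer from poor orbital overlap, and the forecaster concluded that the barrier should be very high. On the geometry, the forecaster pictured the hydrogen as the more advanced mover toward C9, and it expected the heavy atoms to be slightly less advanced, with a correspondingly long contact between N2 and C5. The forecaster judged that the reaction should cost energy overall, and it inferred that the transition state should be late.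

The geometry comes next. The saddle point of the calculation shows 1.52 Å for C9-H5 and 1.43 Å for N2-C5 and 1.30 Å for C5-H5 and 1.76 Å for N2-C9 at the transition state. For the bookkeeping of the bonds, bond orders are Wiberg bond orders in the IAO basis and charges are IAO charges, at B3LYP-D3(BJ)/def2-SVP on the data set's geometries. On the two forming bonds: the bond order of N2-C5 at the transition state, 0.95, is larger than that of C9-H5, 0.34. On the two breaking bonds: the bond order of N2-C9 at the transition state, 0.59, is larger than that of C5-H5, 0.51. On how much of its change each forming bond has made: C9-H5 stands at 37% of its change in bond order at the transition state, and N2-C5 stands at 85% of its change in bond order. The guess that the hydrogen would be the more advanced mover does not hold: N2-C5 is well ahead of C9-H5. For the breaking pair, C5-H5 stands at 46% of its change in bond order, and N2-C9 stands at 54% of its change in bond order. Across the ring, the four forming and breaking bonds have made 56% of their change in bond order on average, and the calculation gives a synchronicity of 0.82 at the transition state. The carbonyl bond takes part as well: the calculation gives a bond order of 1.76 for C9-O3 at the transition state.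

The energies need a convention: unless something else is named, an energy here is an electronic energy at B3LYP-D3/TZVP in the gas phase, and a barrier is counted from the separate reactants, each as the data set optimised it on its own. The RGD1 data set reports no path followed from this saddle point at a DFT level; it assigned the saddle point to this reaction with a trained classifier; the energies, at B3LYP-D3/TZVP, are the set's own, and the bond orders and charges are ours, at B3LYP-D3(BJ)/def2-SVP on the set's geometries. For the forward direction the calculation gives a barrier in electronic energy at B3LYP-D3/TZVP in the gas phase (above the separate reactants, each as the data set optimised it on its own) that comes to 73.2 kcal/mol. Between the two sides it gives a 23.0 kcal/mol reaction energy in electronic energy at B3LYP-D3/TZVP in the gas phase (between the molecules of the two sides, each as the data set optimised it on its own). For the way back it gives a reverse barrier of 50.2 kcal/mol in electronic energy at B3LYP-D3/TZVP in the gas phase (above the separate products, each as the data set optimised it on its own).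

The verdicts can now be set down item by item. On the barrier: the blind forecast of 62.0 kcal/mol for the barrier in electronic energy at B3LYP-D3/TZVP in the gas phase (above the separate reactants, each as the data set optimised it on its own) lies 11.2 kcal/mol under the calculated value. On the bond from C9 to the hydrogen: the blind forecast of 1.40 Å for C9-H5 at the transition state is 0.12 Å shorter than the calculated value and counts as a hit. On the bond from nitrogen to the alkyne carbon: the forecast of 1.95 Å for N2-C5 is 0.52 Å longer than the calculated value. On the position of the saddle point: the blind forecast that the transition state would be late does not hold: this is a central transition state.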